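The bonds that have to be made and broken in this step are read from the labelled reaction `C[C:4]1=[CH:6][CH:2]=[CH:9]C1.O=C[C:3](F)=[CH2:5]>>C[C@@:4]12C[C@@H:9]([CH:2]=[CH:6]1)[CH2:5][C@:3]2(F)C=O`. As drawn, from left to right, this step is a Diels-Alder reaction. The diene `C[C:4]1=[CH:6][CH:2]=[CH:9]C1` is a five-membered carbocycle with one double bond between C4 and C6 and a second between C2 and C9. C6 and C2 are joined by a single bond, and one unlabelled methylene carbon closes the ring between C4 and C9. The ends of the diene chain are C4 and C9: C4 carries a methyl group, and C9 carries one hydrogen. The dienophile `O=C[C:3](F)=[CH2:5]` has one carbon-carbon double bond, between C3 and C5. C3 carries a fluorine atom and a formyl group, and C5 is a terminal methylene end with two hydrogens. Two new bonds form, C4-C3 and C9-C5, and each joins one end of the diene to one alkene carbon of the dienophile. As drawn, the methyl-bearing C4 meets C3, which bears fluorine and the formyl group, and C9 meets the methylene end C5. The other changes are changes of bond order: C4-C6 drops to a single bond, C2-C9 drops to a single bond, and C3-C5 drops to a single bond, while C6-C2 rises to a double bond. The product is bicyclic, with a new six-membered carbocycle running through C4, C6, C2, C9, C5 and C3. The old ring methylene spans this new ring as a one-carbon bridge between C4 and C9. C4 now bears the methyl group, the bridge, C6 and C3; C3 bears fluorine, the formyl group, C4 and C5. Both barriers are electronic energies in the gas phase, counted from the separated molecules, on geometries from B3LYP-D3(BJ)/def2-SVP. The barrier of this step: 12.5 kcal/mol at B3LYP/def2-SVP; 3.0 kcal/mol at B3LYP-D3(BJ)/def2-SVP; the move, -9.5 kcal/mol. Its class, 3,831 steps computed alike, has a median of -10.5 kcal/mol for that change, with eight of ten from -12.3 kcal/mol to -9.0 kcal/mol: this step lies inside that span. A next step of this class computed alike: its barrier at B3LYP/def2-SVP plus the class's median, give or take 1.8 kcal/mol, is what to expect at B3LYP-D3(BJ)/def2-SVP: it held in eight of ten or more of these steps. On this step itself 12.5 kcal/mol with the median added gives 2.0 kcal/mol, 1.0 kcal/mol from the 3.0 kcal/mol at B3LYP-D3(BJ)/def2-SVP: within that allowance.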